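Look at what sits on the reacting atoms in `Fc1c(F)c(F)c([C:1]#[N+:8][CH2-:3])c(F)c1F.CN(C)[C:2]#[N:4]>>CN(C)[C:2]1=[N:4][CH2:3][N:8]=[C:1]1c1c(F)c(F)c(F)c(F)c1F`. On the left, C1 carries a benzene ring with five fluorines and is triple-bonded to N8, which holds a formal plus charge. N8 in turn bears C3, a methylene end with a formal minus charge. In the other molecule, C2 carries a dimethylamino group and is triple-bonded to N4, a terminal nitrogen. As drawn, from left to right, this step is a 1,3-dipolar cycloaddition of a nitrile ylide to a cyano group. Partner A is `[CH2-:3][N+:8]#[C:1]c1c(F)c(F)c(F)c(F)c1F`, which bears C1, C3 and N8, and partner B is `CN(C)[C:2]#[N:4]`, which bears C2 and N4.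

Which bonds do you have to make? Two bonds form, C1-C2 and C3-N4. The product holds a five-membered ring. C2-N4 and C1-N8, drawn triple on the left, stand double in the product. That leaves you with open questions. Do the two new bonds come on at one pace? Which partner gives up charge to which?

Start with the saddle point: how far apart are the new bonding atoms? The optimised structure has C1-C2 at 2.44 Å and C3-N4 at 2.24 Å at the transition state. For comparison, the product has C1-C2 at 1.51 Å at the product end of the path and C3-N4 at 1.44 Å.

Now you need a measure of progress, and the charges are IAO charges and the bond orders are of Wiberg's kind, in the IAO basis, at B3LYP-D3(BJ)/def2-SVP. How far has each new bond come? C1-C2 has covered 21% of the way to its product bond order at the transition state, and C3-N4 has covered 23% of the way to its product bond order. C3-N4 and C1-C2 are about equally far along at the transition state. And the old bonds? In the calculation the saddle point holds a C2-N4 bond order of 2.47 at the transition state and a C3-N8 bond order of 1.54. The saddle point is early, and the path has a single stage.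

Which way does charge run? Partner A has given up 0.09 e of charge at the transition state, and partner B has taken up 0.09 e of charge at the transition state. At the methylene end you find C3 with a charge of -0.27 e at the reactant end of the path, and then C3 with a charge of -0.10 e at the transition state. On the orbital side, the gap from the HOMO of partner B to the LUMO of partner A at B3LYP-D3(BJ)/def2-SVP, 4.4 eV, is smaller than the gap from the HOMO of partner A to the LUMO of partner B at B3LYP-D3(BJ)/def2-SVP, 6.8 eV.

How high is the climb? Here the level is ωB97M-V/def2-TZVP//B3LYP-D3(BJ)/def2-SVP in the gas phase, energies are told in electronic energy and a barrier is measured from the separated molecules, save where something else is named. The calculation gives a 7.7 kcal/mol barrier above the separated molecules, in electronic energy at ωB97M-V/def2-TZVP//B3LYP-D3(BJ)/def2-SVP in the gas phase. What does it cost to bend each partner into shape? The 12.8 kcal/mol of electronic energy to distort partner A, the 8.7 kcal/mol of electronic energy to distort partner B and the electronic interaction energy of -16.1 kcal/mol between them add up to the barrier of 5.4 kcal/mol in electronic energy above the separated molecules at B3LYP-D3(BJ)/def2-SVP in the gas phase. And where does the step end? The path closes with a reaction energy of -70.9 kcal/mol between the separate, relaxed molecules of the two sides, in electronic energy at ωB97M-V/def2-TZVP//B3LYP-D3(BJ)/def2-SVP in the gas phase.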